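Student: How close can somebody come to this transition state who looks only at the two structures?

Let us begin with what the forecaster had in view. It saw the two reactants and the product as drawn, the list of bonds that change, the method and the medium, and the questions put to it. It saw nothing that the calculation produced: no energy, no distance, no bond order.

The drawings themselves say a good deal. The whole reaction is `Cl[C:4]1=[CH:1]C[CH:8]=[CH:2]1.O=C[C:7](F)=[CH2:6]>>O=C[C@@:7]1(F)[C@@H:1]2C[C@@H:8]([CH:2]=[C:4]2Cl)[CH2:6]1`. As for names, partner A is `Cl[C:4]1=[CH:1]C[CH:8]=[CH:2]1`, which bears C1, C2, C4 and C8, and partner B is `[CH2:6]=[C:7](F)C=O`, which bears C6 and C7. Partner A is a five-membered carbon ring with two double bonds and a chlorine atom on C4. Partner B is an alkene whose carbon C7 bears both a fluorine atom and the aldehyde group, while C6 is a plain methylene end. C1-C7 forms and C8-C6 forms, so a new ring closes and the product is bicyclic. At the saddle point the reacting atoms make a ring of six, in the endo arrangement, with partner B s-cis.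

Now the reasoning from the structures alone. The forecaster reasoned that the aldehyde group should pull electron density out of the alkene and make it a better acceptor. It thought that the fluorine atom would pull as well but would also give some lone-pair density back, so that it should damp the reactivity mildly. The chlorine atom was thought to disturb the ring diene only weakly, since to the forecaster it stands on an atom that is not a terminus. The forecaster argued that the ends of a diene tied into a five-membered ring would already stand near the geometry that they need, so it expected a climb on the gentle side. On the two new bonds, the forecaster judged that C7 would bond late because it carries two substituents, and it expected the unsubstituted C6 to close on C8 more tightly. One would therefore expect unequal distances, with C8-C6 the shorter of the two. The forecaster concluded that both bonds would still stand away from their final lengths, and that the saddle point should be early.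

Then to what the optimised saddle point has, beginning with geometry. On the substituted side, the structure shows C1-C7 at 2.54 Å at the transition state. The forecast of 2.42 Å for C1-C7 is 0.12 Å shorter than the calculated value and counts as a hit. On the methylene side it shows C8-C6 at 2.01 Å. For this second distance, the forecast of 2.12 Å for C8-C6 is 0.11 Å longer than the calculated value and counts as a hit.

How far has each bond come? A word on the measures: the bond orders are of Wiberg's kind, in the IAO basis and the charges are IAO charges, at B3LYP-D3(BJ)/def2-SVP. In these terms, C8-C6 stands at 50% of its change in bond order at the transition state, and C1-C7 stands at 23% of its change in bond order. Over the pair, the two forming bonds have made 36% of their change in bond order on average. On the position of the saddle point along the path, the blind forecast that the transition state would be early holds: this is an early transition state.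

That leaves the height of the climb. The convention is needed here: unless something else is named, an energy here is an electronic energy at ωB97M-V/def2-TZVP on geometries from B3LYP-D3(BJ)/def2-SVP in the gas phase, and a barrier is counted from the separated molecules. At the level of the geometry alone, the two molecules meet a barrier in electronic energy above the separated molecules at B3LYP-D3(BJ)/def2-SVP in the gas phase that comes to 7.1 kcal/mol. With the energy refined, the calculation finds a barrier in electronic energy above the separated molecules at ωB97M-V/def2-TZVP//B3LYP-D3(BJ)/def2-SVP in the gas phase that comes to 14.1 kcal/mol. Set against it, the blind forecast of 14.5 kcal/mol for the barrier in electronic energy above the separated molecules at ωB97M-V/def2-TZVP//B3LYP-D3(BJ)/def2-SVP in the gas phase lies 0.4 kcal/mol over the calculated value and counts as a hit.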